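`c1cc([C:6](=[O:2])[SiH3:3])ccn1`

Bonds to make and break, by label: Si3-O2 and Si3-C6, in the step `c1cc([C:6](=[O:2])[SiH3:3])ccn1>>c1cc([C:6][O:2][SiH3:3])ccn1`. As drawn, from left to right, this step is a 1,2-shift of silicon from carbon to oxygen in an acylsilane.

The reactant `[O:2]=[C:6]([SiH3:3])c1ccncc1` is one neutral molecule, and the step happens inside it, with no partner and no other reagent on either side of the arrow. C6 is the carbonyl carbon. It has three neighbours as drawn: O2 through a double bond, Si3 through a single bond, and a ring carbon through a single bond. O2 is bonded to C6 alone. Si3 has four bonds, one to C6 and three to hydrogen. The ring is a pyridine: six members, five carbons and one nitrogen. The nitrogen stands opposite the ring carbon that bears the acyl group, and the ring carries nothing else beyond its own hydrogens.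

Three bonds change, all among C6, O2 and Si3. Si3-O2 forms. Si3-C6 breaks. C6-O2 drops to a single bond. The silyl group keeps its three hydrogens and ends up on the oxygen. The pyridine ring and its link to the reacting carbon are drawn the same on both sides of the arrow.

In the product `[SiH3:3][O:2][C:6]c1ccncc1` the new link is Si3-O2: O2 bears C6 and Si3, Si3 bears O2 and its three hydrogens, and C6 is left with two bonds as drawn, one to O2 and one to the ring carbon. Neither side of the arrow carries a formal charge.

Both barriers count from the reactant at its lowest located minimum, at B3LYP-D3(BJ)/def2-SVP in the gas phase, with geometries and harmonic frequencies of that level; in this class one molecule passes through the saddle point. Added here is the change in zero-point energy, the energy that a molecule's vibrations keep even at absolute zero. A correction of -0.5 kcal/mol leads from 36.5 kcal/mol in electronic energy to 36.0 kcal/mol with zero-point energy. Four in five of 81 counted reactions of the class show a correction from -1.1 kcal/mol to -0.4 kcal/mol, median -0.7 kcal/mol. A margin of 0.4 kcal/mol around the electronic barrier less 0.7 kcal/mol took in at least four in five of these reactions: keep it for a further reaction. Here: 36.5 kcal/mol less 0.7 kcal/mol leaves 35.8 kcal/mol, against 36.0 kcal/mol computed: 0.2 kcal/mol apart, inside the margin.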